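`COC(=O)[N:8]=[N+:9]=[N-:4].CC[C:6](C)=[CH2:7]`

We have two bonds to make here, N8-C7 and N4-C6, and the whole step stands on the board as `COC(=O)[N:8]=[N+:9]=[N-:4].CC[C:6](C)=[CH2:7]>>CC[C@@:6]1(C)[N:4]=[N:9][N:8](C(=O)OC)[CH2:7]1`. Let us read it slowly. N8 is the azide nitrogen that carries the ester group, and N4 is the terminal nitrogen of the azide. C7 is the methylene end of the alkene, and C6 carries a methyl and an ethyl group. As drawn, no bond has to come apart: C7-C6 drops to a single bond, and N8-N9 drops to a single bond. The product has a ring of five atoms, C6, C7, N8, N9 and N4, with a double bond between N9 and N4.

The step drawn here, read from left to right, is a 1,3-dipolar cycloaddition of an azide to an alkene.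

All our structures come from one optimisation: the saddle point and the minima on both sides are found at B3LYP-D3(BJ)/def2-SVP. At the saddle point, the reacting atoms form a ring of five atoms. We then evaluate PBE0-D3(BJ)/def2-SVP and ωB97X-D/def2-SVP on those same structures. Two questions stay open. What does each of these levels do to the barrier, set against the level of the geometry? And what barrier does each level give?

One convention before we write anything down: unless the sentence names something else, read every energy as electronic energy at B3LYP-D3(BJ)/def2-SVP in the gas phase and every barrier as measured from the separated molecules. We take the two other levels one at a time, with the shifts first.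

Set against B3LYP-D3(BJ)/def2-SVP, PBE0-D3(BJ)/def2-SVP//B3LYP-D3(BJ)/def2-SVP moves the barrier, counted from the separated molecules, by 0.3 kcal/mol: the two values count as about the same; both barriers are in electronic energy in the gas phase. Now the second of them. Set against B3LYP-D3(BJ)/def2-SVP, ωB97X-D/def2-SVP//B3LYP-D3(BJ)/def2-SVP raises the barrier, counted from the separated molecules, by 4.6 kcal/mol; both barriers are in electronic energy in the gas phase.

With the shifts on the board, we write up the barriers themselves, in the same order. Level after level on the same structures (the saddle point and the minima on both sides, from B3LYP-D3(BJ)/def2-SVP), the barrier in electronic energy above the separated molecules in the gas phase reads 14.7 kcal/mol at B3LYP-D3(BJ)/def2-SVP, 15.0 kcal/mol at PBE0-D3(BJ)/def2-SVP and 19.3 kcal/mol at ωB97X-D/def2-SVP.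

Now the two ends of the step, the product ring against the two separate reactants. What does each level give for that difference? We start with a reaction energy that comes to -31.1 kcal/mol between the separate, relaxed molecules of the two sides, in electronic energy at B3LYP-D3(BJ)/def2-SVP in the gas phase. Next on the board comes a reaction energy that comes to -38.6 kcal/mol between the separate, relaxed molecules of the two sides, in electronic energy at PBE0-D3(BJ)/def2-SVP//B3LYP-D3(BJ)/def2-SVP in the gas phase. The third line is a reaction energy that comes to -37.7 kcal/mol between the separate, relaxed molecules of the two sides, in electronic energy at ωB97X-D/def2-SVP//B3LYP-D3(BJ)/def2-SVP in the gas phase. Outside that comparison, ωB97M-V/def2-TZVP, which benchmarks usually find more accurate, gives this step a barrier of 22.2 kcal/mol and a reaction energy of -33.2 kcal/mol on the same geometries.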